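Take nothing on trust and begin at the reactant end of the path, with every bond as drawn. The reaction as drawn is `C/[N+:8]([O-:1])=[CH:2]/C1CC1.CC[C:3]#[C:9]C>>CC[C:3]1=[C:9](C)[C@@H:2](C2CC2)[N:8](C)[O:1]1`.

As drawn, from left to right, this step is a 1,3-dipolar cycloaddition of a nitrone to an alkyne.

Read the left side atom by atom. In the nitrone, N8 carries a methyl group and a formal positive charge, O1 carries the formal negative charge, and C2 is double-bonded to N8 and holds one hydrogen and a cyclopropyl ring. In the alkyne, C3 and C9 share a triple bond, with an ethyl group on C3 and a methyl group on C9. On the right, O1, N8, C2, C9 and C3 stand in a five-membered ring, and the formal charges are gone. Check the pairing with care: the methyl-bearing C9 is joined to C2, and the ethyl-bearing C3 is joined to O1. Two bonds form, C2-C9 and O1-C3. C2-N8 drops to a single bond, and C9-C3 stands as a double bond in the ring. C2 now has four single bonds, to N8, C9, the cyclopropyl ring and hydrogen. The ethyl group, the two methyl groups and the cyclopropyl ring stay on the same atoms on both sides, so none of their bonds is drawn as forming.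

The drawing names the atoms; the cost of joining them has to come from a calculation. For the energies, here the level is B3LYP-D3(BJ)/def2-SVP in the gas phase, energies are told in electronic energy and a barrier is measured from the complex of the two partners, save where something else is named. For the bonds, by bond order is meant the Wiberg bond order in the IAO basis, by charge the IAO charge.

Where do C2 and C9 stand, and O1 and C3, at the reactant side of the stretch? At 3% of the stretch of the path in which the bonds change, the electronic energy at B3LYP-D3(BJ)/def2-SVP in the gas phase is 10.9 kcal/mol above the complex of the two partners, with C2-C9 at 2.69 Å (bond order 0.05), O1-C3 at 2.48 Å (0.06).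

Next comes the saddle point. Where does the transition state lie? The transition state lies at 41% of the stretch of the path in which the bonds change.

How high is that saddle point? The calculation finds a 19.8 kcal/mol barrier at B3LYP-D3(BJ)/def2-SVP in the gas phase, in electronic energy, above the complex of the two partners. Beside it stands a 22.1 kcal/mol barrier at ωB97M-V/def2-TZVP//B3LYP-D3(BJ)/def2-SVP in the gas phase, in electronic energy, above the complex of the two partners.

How far have the two forming bonds come at that point? At the transition state the two forming bonds stand, on average, at 32% of their change in bond order; under 40% counts as early and over 60% as late, so it is early; the per cent of the stretch measures something else, the place on the way. Along the path the bonds change in one stage.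

What do C2-C9 and O1-C3 show at the close of the stretch? At 100% of the stretch of the path in which the bonds change, the electronic energy at B3LYP-D3(BJ)/def2-SVP in the gas phase is 23.9 kcal/mol below the complex of the two partners, with C2-C9 at 1.56 Å (bond order 0.94), O1-C3 at 1.45 Å (0.96). From the point at 100% of that stretch the energy has 12.3 kcal/mol yet to fall to the minimum at the product end of the path. The calculation gives a reaction energy of -36.2 kcal/mol at B3LYP-D3(BJ)/def2-SVP in the gas phase, in electronic energy, between the minima at the two ends of the path.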